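Which groups sit at the reacting atoms? In `O=[C:8]1[CH:9]=[CH:7][C@H:4]1c1ccoc1>>O=[C:8]=[CH:9]/[CH:7]=[CH:4]/c1ccoc1`, C4 carries a furan ring, bound through its beta carbon, and one hydrogen, and it is a stereocentre as drawn. Its ring neighbour C8 is the carbonyl carbon, while C9 and C7, each with one hydrogen, are the two alkene carbons. The step drawn here, read from left to right, is an electrocyclic ring opening of a cyclobutenone to a vinylketene. What holds the reactant together as a four-membered ring? The ring is closed by C8-C4. C8-C4 breaks, and the ring opens to a chain. What becomes of the bonds along that chain? C8-C9 rises to a double bond, C9-C7 drops to a single bond, and C7-C4 rises to a double bond. What is new in the product? C8 now bears two double bonds, one to oxygen and one to C9, which make up the ketene unit. C4 is now an alkene carbon, and across C7-C4 the furan ring stands trans to C9. Barriers from the minimum at the reactant end of the path, in electronic energy, in the gas phase, on geometries optimised at B3LYP-D3(BJ)/def2-SVP. The barrier of this step: 19.4 kcal/mol at B3LYP/def2-SVP; 19.5 kcal/mol at B3LYP-D3(BJ)/def2-SVP; the move, +0.1 kcal/mol. Computed alike, 127 steps of its class show a median move of -0.6 kcal/mol; eight of ten moves range from -1.0 kcal/mol to -0.2 kcal/mol: this step lies over the upper end of that span. The rule to carry over to a next step of this class computed alike: barrier at B3LYP/def2-SVP plus the class's median gives the barrier at B3LYP-D3(BJ)/def2-SVP, within 0.4 kcal/mol for eight of ten or more of the steps counted. Two distances for this step: 0.1 kcal/mol between its barriers at B3LYP/def2-SVP and at B3LYP-D3(BJ)/def2-SVP as they stand, 0.7 kcal/mol once the median is added (18.8 kcal/mol): the latter is outside the allowance; on this step the median added makes the miss larger, not smaller. The 127 steps counted include this step.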